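What could the forecaster see, and what not? It saw the structures, the bonds that change, the level and the medium, and it saw no number of the calculation. The drawn reaction is `[CH:2]#[N+:8][S-:4].Cc1ccc(C[C:6]#[CH:7])cc1>>Cc1ccc(C[c:6]2[s:4][n:8][cH:2][cH:7]2)cc1`. The step drawn here, read from left to right, is a 1,3-dipolar cycloaddition of a nitrile sulfide to an alkyne. Partner A is `[CH:2]#[N+:8][S-:4]`, which bears C2, S4 and N8, and partner B is `[CH:7]#[C:6]Cc1ccc(C)cc1`, which bears C6 and C7.

What can be read off the drawing? C2 carries a hydrogen and is triply bonded to N8, which bears the positive formal charge, while S4 bears the negative one. C6 and C7 are joined by a triple bond. C6 carries the methylene link to the methyl-substituted benzene ring and C7 carries a hydrogen. Two bonds form, C2-C7 and S4-C6. The product holds a five-membered ring.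

Where should the saddle point lie on the path? The forecaster reasoned that closing the new ring would bring a large driving force. It expected an early saddle point with both forming bonds still long.

What should the two lengths look like at that point? The forecaster thought C2 would be the better orbital partner for the terminal carbon C7. It assumed that bonds to sulfur would be intrinsically long. Both forming bonds should stay distant from their final values. The forecaster guessed one value for each of them on those grounds.

How high should the climb be? The forecaster judged the dipole to be unstable and close in orbital energy to the alkyne. It reasoned that the height of the barrier should rest on these two points. The forecaster pictured that barrier as counted from the complex of the two partners.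

Now the calculation, beginning with the kind of path. The saddle point has a single imaginary frequency of 376i cm-1. The path has a single stage.

Which distances belong to this saddle point? The optimised structure has a C2-C7 distance of 2.25 Å at the transition state. The forecast of 2.25 Å for C2-C7 was exactly right, which counts as a hit. On the sulfur side the calculation has an S4-C6 distance of 2.96 Å. The forecast of 2.60 Å for S4-C6 was 0.36 Å too short. The path ends with a C2-C7 distance of 1.43 Å at the product end of the path and an S4-C6 distance of 1.74 Å.

How is the motion at the saddle point shared between the two new bonds? Of the stretching of the two forming bonds in the imaginary mode, C2-C7 makes up 88%, and of the stretching of the two forming bonds in the imaginary mode, S4-C6 makes up 12%.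

How far have the bonds come at that point? The charges are IAO charges and the bond orders are of Wiberg's kind, in the IAO basis, at B3LYP-D3(BJ)/def2-SVP. The saddle point has C2-C7 with a bond order of 0.25 at the transition state and S4-C6 with a bond order of 0.17. Inside the partners the calculation gives C2-N8 with a bond order of 2.27 and C7-C6 with a bond order of 2.63. In terms of progress, C2-C7 stands at 19% of its change in bond order, and S4-C6 stands at 15% of its change in bond order. The two forming bonds have made 17% of their change in bond order on average. On the position of the saddle point, the blind forecast that the transition state would be early holds: the transition state is early.

What separates the two ends of the path in energy? Unless something else is named, an energy here is an electronic energy at ωB97M-V/def2-TZVP on geometries from B3LYP-D3(BJ)/def2-SVP in the gas phase and a barrier is counted from the complex of the two partners. The step comes with a reaction energy of -85.6 kcal/mol at ωB97M-V/def2-TZVP//B3LYP-D3(BJ)/def2-SVP in the gas phase, in electronic energy, between the minima at the two ends of the path.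

Does a continuum medium alter the barrier? Going from the gas phase to the SMD (solvation model based on density) continuum model of acetonitrile at B3LYP-D3(BJ)/def2-SVP, in electronic energy, moves the barrier, counted from the complex of the two partners, by 0.2 kcal/mol: the two values count as about the same. Going from the gas phase to the SMD (solvation model based on density) continuum model of toluene at B3LYP-D3(BJ)/def2-SVP, in electronic energy, moves the barrier, counted from the complex of the two partners, by 0.3 kcal/mol: the two values count as about the same.

What remains is the height of the barrier itself, across the methods. With the saddle point and the minima on both sides kept as optimised at B3LYP-D3(BJ)/def2-SVP, the barrier in electronic energy above the complex of the two partners in the gas phase comes to 11.9 kcal/mol at B3LYP-D3(BJ)/def2-SVP, 12.4 kcal/mol at B3LYP-D3(BJ)/def2-TZVP, 15.0 kcal/mol at M06-2X/6-31G(d), 15.6 kcal/mol at ωB97X-D/6-311+G(d,p) and 15.2 kcal/mol at ωB97M-V/def2-TZVP. The blind forecast of 9.5 kcal/mol for the barrier in electronic energy above the complex of the two partners at ωB97M-V/def2-TZVP//B3LYP-D3(BJ)/def2-SVP in the gas phase was 5.7 kcal/mol too low.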